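`CS(=O)(=O)[N:3]=[N+:6]=[N-:9].c1coc([C:1]#[CH:8])c1`

How far does the barrier of this azide and alkyne cycloaddition move when the group on N3 is changed from isopropyl to methylsulfonyl?

Let us begin with what the drawings show. In `CS(=O)(=O)[N:3]=[N+:6]=[N-:9].c1coc([C:1]#[CH:8])c1>>CS(=O)(=O)[n:3]1[n:6][n:9][cH:8][c:1]1-c1ccco1` the azide carries a methylsulfonyl group on N3, and the alkyne carries a furyl ring on C1 and a hydrogen on C8. In `CC(C)[N:3]=[N+:6]=[N-:9].c1coc([C:1]#[CH:8])c1>>CC(C)[n:3]1[n:6][n:9][cH:8][c:1]1-c1ccco1` the alkyne is the same, and the group on N3 is isopropyl. Two bonds form: N3-C1 and N9-C8. The middle nitrogen, N6, gets no new partner. Each product is a five-membered triazole ring. The change sits directly on an atom that gains a bond, and the furyl ring sits on the carbon that N3 bonds to.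

Now for what one might guess from these structures alone. The forecaster reasoned that the furyl ring would make the alkyne the nucleophilic partner. It expected the methylsulfonyl group to lower the empty orbital of the azide and strengthen that interaction. The isopropyl group should push density into the azide and weaken the interaction. The forecaster concluded that the methylsulfonyl member would have the lower barrier and guessed a definite gap.

The level is ωB97M-V/def2-TZVP//B3LYP-D3(BJ)/def2-SVP in the gas phase, the energies are given in electronic energy and a barrier is counted from the separated molecules, unless something else is named. The blind forecast that the methylsulfonyl member would have the lower barrier does not hold: the barrier in electronic energy above the separated molecules at ωB97M-V/def2-TZVP//B3LYP-D3(BJ)/def2-SVP in the gas phase for the methylsulfonyl member, 19.5 kcal/mol, is higher than that for the isopropyl member, 18.3 kcal/mol. As to the size of the gap, the blind forecast of 3.5 kcal/mol for the gap by which the methylsulfonyl member would lie below the other, both barriers taken in electronic energy above the separated molecules at ωB97M-V/def2-TZVP//B3LYP-D3(BJ)/def2-SVP in the gas phase, came out 4.7 kcal/mol too large. Read from the methylsulfonyl member across to the isopropyl member, the barrier in electronic energy above the separated molecules at ωB97M-V/def2-TZVP//B3LYP-D3(BJ)/def2-SVP in the gas phase of the isopropyl member lies 1.2 kcal/mol below that of the methylsulfonyl member.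

Now go to the two transition states and read them side by side. By bond order is meant the Wiberg bond order in the IAO basis, by charge the IAO charge, at B3LYP-D3(BJ)/def2-SVP. Begin with N3-C1, the new bond on the atom that carries the changed group. N3-C1 at the transition state of the methylsulfonyl member, 2.32 Å, is longer than that bond at the transition state of the isopropyl member, 2.26 Å. At the other end of the azide, N9-C8 at the transition state of the isopropyl member, 2.10 Å, is longer than that bond at the transition state of the methylsulfonyl member, 2.05 Å. Now set the two distances inside each transition state against each other: N3-C1 at the transition state of the methylsulfonyl member, 2.32 Å, is longer than N9-C8, 2.05 Å, while N9-C8 at the transition state of the isopropyl member, 2.10 Å, is shorter than N3-C1, 2.26 Å. At the transition state of the isopropyl member, N9-C8 and N3-C1 are about equally far along. The transition state is early in both members.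

Charge is the other thing to compare, and N3 carries the changed group: the charge on N3 at the transition state of the methylsulfonyl member, -0.48 e, is more negative than that at the transition state of the isopropyl member, -0.20 e. At the terminal nitrogen, the charge on N9 at the transition state of the isopropyl member, -0.17 e, is more negative than that at the transition state of the methylsulfonyl member, -0.12 e. On the alkyne side, the charge on C1 at the transition state of the methylsulfonyl member, 0.01 e, is more positive than that at the transition state of the isopropyl member, -0.04 e, and the charge on C8 at the transition state of the methylsulfonyl member, -0.19 e, and that at the transition state of the isopropyl member, -0.20 e, are about the same.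

The step ends in the triazole, and there the reaction energy in electronic energy between the separate, relaxed molecules of the two sides at ωB97M-V/def2-TZVP//B3LYP-D3(BJ)/def2-SVP in the gas phase for the methylsulfonyl member, -64.6 kcal/mol, is higher than that for the isopropyl member, -75.0 kcal/mol.

Does the N3-C1 distance at the transition state go with the barrier in this pair?

In this pair the lower barrier in electronic energy above the separated molecules at ωB97M-V/def2-TZVP//B3LYP-D3(BJ)/def2-SVP in the gas phase goes with the shorter N3-C1 distance at the transition state.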